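In this case the forecaster could see the structures, the bonds that change, the level, the medium and the question asked, and it could see no number of the calculation. What lay before it is the step `CO/[CH:5]=[CH:9]/[CH:8]=[CH2:6].CN(C)C(=O)[CH:1]=[CH2:7]>>CO[C@H:5]1[CH:9]=[CH:8][CH2:6][C@@H:1](C(=O)N(C)C)[CH2:7]1`. As drawn, from left to right, this step is a Diels-Alder reaction. Partner A is `[CH2:6]=[CH:8]/[CH:9]=[CH:5]/OC`, which bears C5, C6, C8 and C9, and partner B is `[CH2:7]=[CH:1]C(=O)N(C)C`, which bears C1 and C7.

The drawing settles a good deal by itself. In partner A the chain runs from C5 through C9 and C8 to C6, with C5 carrying the methoxy group and C6 a methylene end. In partner B, C1 carries the dimethylamide group and C7 is a methylene end. Two bonds form, C6-C1 and C5-C7, and a six-membered ring closes. C9-C5, C6-C8 and C1-C7 each drop to a single bond, and C8-C9 rises to a double bond. The methoxy group thus ends up on a ring carbon bonded to C7, and the dimethylamide group on a ring carbon bonded to C6.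

From there the forecaster had to reason toward a height and a shape. The forecaster reasoned that the methoxy group would donate and the dimethylamide group would accept, and it expected electrons to flow from partner A to partner B. That match should lower the barrier below that of an unsubstituted pair. The forecaster judged the pairing of C5 with C7 and of C6 with C1 to be the less favourable of the two possible ones, and it expected the barrier to lie somewhat above that of the other pairing. The forecaster thought the amide a modest acceptor, and that weakness should limit the gain from the match. On the lengths, bonding at C7 was expected to push electron density toward C1. The forecaster expected C5-C7 to be the shorter of the two forming bonds and C6-C1 to be slightly longer. The forecaster expected a reasonably exothermic step with both forming bonds still long. It concluded that the transition state would be early.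

The calculation can now be taken item by item. For the energies, energies are given in electronic energy at ωB97M-V/def2-TZVP//B3LYP-D3(BJ)/def2-SVP in the gas phase and a barrier is counted from the separated molecules, unless something else is named. The cost of reaching the saddle point divides between the partners and their contact: the 21.9 kcal/mol of electronic energy to distort partner A, the 10.2 kcal/mol of electronic energy to distort partner B and the electronic interaction energy of -19.9 kcal/mol between them add up to the barrier of 12.2 kcal/mol in electronic energy above the separated molecules at B3LYP-D3(BJ)/def2-SVP in the gas phase. The medium comes next. Going from the gas phase to a conductor-like polarizable continuum model of acetonitrile at B3LYP-D3(BJ)/def2-SVP, in electronic energy, raises the barrier, counted from the separated molecules, by 1.3 kcal/mol. Going from the gas phase to a conductor-like polarizable continuum model of toluene at B3LYP-D3(BJ)/def2-SVP, in electronic energy, moves the barrier, counted from the separated molecules, by 0.8 kcal/mol: the two values count as about the same. The choice of method remains to be set out. One set of structures, the saddle point and the minima on both sides as optimised at B3LYP-D3(BJ)/def2-SVP, gives a barrier in electronic energy above the separated molecules in the gas phase of 12.2 kcal/mol at B3LYP-D3(BJ)/def2-SVP, 16.6 kcal/mol at B3LYP-D3(BJ)/def2-TZVP, 16.0 kcal/mol at ωB97X-D/def2-SVP, 19.9 kcal/mol at ωB97X-D/def2-TZVP and 18.5 kcal/mol at ωB97M-V/def2-TZVP. The blind forecast of 17.5 kcal/mol for the barrier in electronic energy above the separated molecules at ωB97M-V/def2-TZVP//B3LYP-D3(BJ)/def2-SVP in the gas phase came out 1.0 kcal/mol too low, which counts as a hit.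

Over the whole step the calculation arrives at a reaction energy of -42.4 kcal/mol in electronic energy between the separate, relaxed molecules of the two sides at ωB97M-V/def2-TZVP//B3LYP-D3(BJ)/def2-SVP in the gas phase. The frontier orbitals enter through the HOMO of partner A at -5.8 eV at B3LYP-D3(BJ)/def2-SVP and the LUMO of partner B at -1.1 eV at B3LYP-D3(BJ)/def2-SVP, and the gap from the HOMO of partner A to the LUMO of partner B at B3LYP-D3(BJ)/def2-SVP, 4.7 eV, is smaller than the gap from the HOMO of partner B to the LUMO of partner A at B3LYP-D3(BJ)/def2-SVP, 6.1 eV. Charges are IAO charges and bond orders are Wiberg bond orders in the IAO basis, at B3LYP-D3(BJ)/def2-SVP. At the saddle point, partner A has given up 0.09 e of charge at the transition state, and partner B has taken up 0.09 e of charge at the transition state.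

The saddle point studied is endo, with the amide carbonyl group s-cis to the C1-C7 double bond and the reacting atoms forming a ring of six atoms. Its geometry has C6-C1 measuring 2.27 Å at the transition state. The forecast of 2.32 Å for C6-C1 came out 0.05 Å too long, which counts as a hit. The second forming bond appears as C5-C7 measuring 2.14 Å. The forecast of 2.18 Å for C5-C7 came out 0.04 Å too long, which counts as a hit. For scale, the path closes with C6-C1 measuring 1.55 Å at the product end of the path and C5-C7 measuring 1.56 Å.

There remains the state of the bonds. The optimised saddle point carries C6-C1 with a bond order of 0.35 at the transition state and C5-C7 with a bond order of 0.41. Along the chain of partner A stand C8-C9 with a bond order of 1.41, C6-C8 with a bond order of 1.49 and C9-C5 with a bond order of 1.37. Partner B contributes C1-C7 with a bond order of 1.45. Along the path the bonds change in one stage. C6-C1 has covered 35% of the way to its product bond order at the transition state, and C5-C7 has covered 42% of the way to its product bond order. The two forming bonds have made 38% of their change in bond order on average, with a synchronicity of 0.91 at the transition state. The blind forecast that the transition state would be early holds: the transition state is early.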